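`CC(=O)OC[C@:1]1(C(F)(F)F)[CH2:4][C:8](=O)[O:9]1>>CC(=O)OC[C:1](C(F)(F)F)=[O:9].O=[C:8]=[CH2:4]`

`O=[C:8]1[CH2:4][C@@:1](c2ccoc2)(C(F)(F)F)[O:9]1>>O=[C:8]=[CH2:4].FC(F)(F)[C:1](c1ccoc1)=[O:9]`

The two reactions drawn here belong to one class: read from left to right, each is a [2+2] cycloreversion of a beta-lactone to a ketene and a carbonyl compound.

What stays the same in both reactions is the four-membered ring of C1, C4, C8 and O9, with C8 the carbonyl carbon of the lactone, C4 a methylene and O9 the ring oxygen that links C8 back to C1. C1 carries a trifluoromethyl group in both reactants. Two ring bonds break, C4-C1 and O9-C8, and no new bond forms between atoms that were apart. The two remaining ring bonds, C4-C8 and C1-O9, each rise to a double bond. C4 and C8 end up in ketene, with the carbonyl oxygen kept on C8, and this product is common to the two reactions. The one group that is changed is the second substituent on C1, the atom whose bond to C4 breaks. In the acetoxymethyl member it is a methylene carrying an acetate ester, joined to C1 through that methylene carbon; in the 3-furyl member it is a furan ring, joined to C1 through its ring carbon at the third position. The other product keeps this group: C1 and O9 become the carbonyl of a trifluoromethyl ketone, whose second substituent is acetoxymethyl in the acetoxymethyl member and 3-furyl in the 3-furyl member.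

Both members' barriers are counted from the reactant at its lowest located minimum; all barriers here come from one level, B3LYP-D3(BJ)/def2-SVP, in the gas phase; gaps of 1.0 kcal/mol or less are left uncalled; one set of geometries, from B3LYP-D3(BJ)/def2-SVP, serves both kinds of energy, and the harmonic frequencies come from there too; the free energies are for 298.15 K, each molecule taken as an ideal gas at 1 atm. In electronic energy, the acetoxymethyl member has a barrier of 54.5 kcal/mol and the 3-furyl member one of 50.8 kcal/mol: the two lie 3.7 kcal/mol apart, and the 3-furyl member has the lower barrier. In free energy one finds a barrier of 51.0 kcal/mol for the acetoxymethyl member and of 47.9 kcal/mol for the 3-furyl member: the two lie 3.1 kcal/mol apart, and the 3-furyl member has the lower barrier. The acetoxymethyl member's barrier moves by -3.5 kcal/mol from electronic energy to free energy, the 3-furyl member's by -2.9 kcal/mol; the gap, the 3-furyl member's barrier less the acetoxymethyl member's, goes from -3.7 kcal/mol to -3.1 kcal/mol: a move of 0.6 kcal/mol. Across 170 counted pairs of 138 reactions in this class, the same change of the kind of energy moves a barrier by 3.4 kcal/mol in the median and a pair's gap by 0.5 kcal/mol, sizes without sign; eight of ten gaps move by 0.8 kcal/mol or less; 129 of the pairs have a gap that is called in electronic energy: in free energy the order is kept in 115 of these, turned round in none and too close to call in 14; the count takes in this pair too. Should a further pair of this class come up, take the gap in electronic energy as the estimate of the gap in free energy, usually to within 0.8 kcal/mol; a barrier by itself moves by 3.4 kcal/mol in the median, at least twice as far as a gap (0.5 kcal/mol); the 0.8 kcal/mol comes from the spread of the gaps' moves and says nothing of the error of the harmonic treatment. Worked on this pair: a move of 0.6 kcal/mol, within the allowance of 0.8 kcal/mol; the pair's order holds: the 3-furyl member has the lower barrier in electronic energy and in free energy.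

How often such an estimate holds was counted on some computed cases of the class; for further cases it may hold less often.

Outside that comparison, on the same geometries, the more reliable ωB97M-V/def2-TZVP gives electronic barriers of 54.3 kcal/mol for the acetoxymethyl member and 58.0 kcal/mol for the 3-furyl member. By those values the acetoxymethyl member has the lower barrier, the reverse of the order found above. In free energy, by the same corrections as above, they become 50.8 kcal/mol for the acetoxymethyl member and 55.1 kcal/mol for the 3-furyl member, so there the acetoxymethyl member has the lower barrier, the reverse of the order found above.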